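`C[S@:9](=O)[O:6][CH2:7][C:8](Cc1ccccc1)=[CH2:1]`

To make C1-S9 and to break C7-O6: that is the whole job in `C[S@:9](=O)[O:6][CH2:7][C:8](Cc1ccccc1)=[CH2:1]>>C[S@@:9](=O)([CH2:1][C:8](Cc1ccccc1)=[CH2:7])=[O:6]`. The step drawn here, read from left to right, is a [2,3] rearrangement of an allyl sulfinate to an allyl sulfone. Start with the reactant, drawn with a fixed configuration at S9. S9 carries a methyl group, one doubly bonded oxygen that has no label, and O6 as a singly bonded link. O6 in turn is singly bonded to C7, a methylene carbon attached to C8. C8 carries a benzyl group and is double-bonded to C1, a methylene end. C7, C8 and C1 make up the allyl unit, and sulfur ends up on C1, the other end from the one that held O6. In the product S9 holds the methyl group, C1 and two doubly bonded oxygens, O6 being one of them. C1-C8 drops to a single bond. C8-C7 rises to a double bond, which makes C7 the new methylene end. O6-S9 rises to a double bond. At the saddle point the reacting atoms C1, C8, C7, O6 and S9 form a ring of five atoms. A barrier is counted from the reactant at its lowest located minimum; every structure stays as optimised in the gas phase; a solvent model changes the energy alone; the level is B3LYP-D3(BJ)/def2-SVP throughout, and the kind of energy is electronic. The barrier of this step is 33.8 kcal/mol in a conductor-like polarizable continuum model of acetonitrile, 34.3 kcal/mol in the SMD (solvation model based on density) continuum model of acetonitrile: the change of model shifts the barrier by +0.5 kcal/mol. With 96 steps of this class counted, the same change of model shifts the barrier by +0.5 kcal/mol in the median, and by +0.3 kcal/mol to +0.9 kcal/mol in eight of ten; this step, itself counted, lies within that span. For a further step that belongs to this class, the estimate of the barrier in the SMD model of acetonitrile is the value in the conductor-like model of acetonitrile plus 0.5 kcal/mol; the margin on that is 0.4 kcal/mol, the farthest that the span runs from its median; the margin takes up the spread of the shift: how near a continuum model comes to a real solvent is another matter; more than half of the median shift is margin here (0.4 kcal/mol of 0.5 kcal/mol): the direction carries to a further step, the size much less so. Put to this step, the rule gives 33.8 kcal/mol plus 0.5 kcal/mol, or 34.3 kcal/mol: to the tenth the barrier computed in the SMD model of acetonitrile; with nothing added the gap would be 0.5 kcal/mol.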